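Student: What sits on the reacting atoms of this sulfoxide, and which bonds are new and which are gone?

Tutor: Start with the groups around the reacting atoms in the drawing, `CC(C)[C:5]1([S@@:4](C)=[O:7])CC[CH2:3]1>>CC(C)[C:5]1=[CH:3]CC1.C[S:4][OH:7]`.

The step drawn here, read from left to right, is a sulfoxide syn elimination.

The reactant `CC(C)[C:5]1([S@@:4](C)=[O:7])CC[CH2:3]1` is a cyclobutane, a ring of four carbons. Ring carbon C5 has no hydrogen: it carries an isopropyl group and a methylsulfinyl group, whose sulfur S4 bears a methyl group and the oxygen O7. Its ring neighbour C3 is a methylene carbon, and H3 is one of its two hydrogens. Each of these two ring carbons has a further methylene carbon as its other ring neighbour.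

Two molecules stand on the product side. The first, `CC(C)[C:5]1=[CH:3]CC1`, is a cyclobutene with the isopropyl group on C5 and a single hydrogen on C3. The second, `C[S:4][OH:7]`, is methanesulfenic acid, with the methyl group and O7 on S4, and the former H3 on O7.

Between the two sides, H3 passes from C3 to O7: H3-C3 breaks and H3-O7 forms. C5-S4 breaks as well, S4-O7 drops to a single bond, and C3-C5 rises to a double bond within the ring.

Both levels are run on one set of geometries, from B3LYP-D3(BJ)/def2-SVP; the energies are electronic, in the gas phase; each reaction energy is taken between the separate, relaxed molecules of the two sides.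

For this step the calculation gives a reaction energy of 20.4 kcal/mol at M06-2X/def2-TZVP and of 22.2 kcal/mol at ωB97M-V/def2-TZVP; the shift is +1.8 kcal/mol.

Within the class, over 121 counted steps, the median shift is +1.9 kcal/mol, with eight of ten between +1.5 kcal/mol and +2.4 kcal/mol; among those counted, this step lies inside that span.

For a further step of this class, its reaction energy at M06-2X/def2-TZVP plus 1.9 kcal/mol stands for the one at ωB97M-V/def2-TZVP, with a margin of 0.5 kcal/mol (how far that span reaches from its median); that margin is on the change of level alone.

Worked on this step, 20.4 kcal/mol plus 1.9 kcal/mol makes 22.3 kcal/mol, where ωB97M-V/def2-TZVP gives 22.2 kcal/mol; the difference, 0.1 kcal/mol, is inside the margin; if the 1.9 kcal/mol is left out, the gap comes to 1.8 kcal/mol.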